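`[CH:9]#[N+:5][O-:6].c1ccc([C:2](c2ncco2)=[O:1])cc1`

Start with the ring of five atoms in which the bonds change: C9, N5, O6, C2 and O1. You will find all five in the reaction as drawn, `[CH:9]#[N+:5][O-:6].c1ccc([C:2](c2ncco2)=[O:1])cc1>>c1ccc([C@:2]2(c3ncco3)[O:6][N:5]=[CH:9][O:1]2)cc1`. The step drawn here, read from left to right, is a 1,3-dipolar cycloaddition of a nitrile oxide to a carbonyl group.

Take the two partners in turn. In `[CH:9]#[N+:5][O-:6]` the carbon C9 carries one hydrogen and is triply bonded to N5. N5 bears the formal positive charge, and O6, bonded to N5, bears the formal negative charge. In `[O:1]=[C:2](c1ccccc1)c1ncco1` the carbon C2 is double-bonded to O1 and carries a phenyl ring and an oxazole ring.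

Now put `[CH:9]1=[N:5][O:6][C@:2](c2ccccc2)(c2ncco2)[O:1]1` beside them. Which atom meets which? Read the new ring round: O6 to N5, N5 to C9, C9 to O1, O1 to C2, and C2 back to O6. So you can name the changes from the drawing alone. C9-O1 forms, O6-C2 forms, and O1-C2 drops to a single bond. C9-N5 is drawn triple in the nitrile oxide partner and double in the new ring. What stays as it was? The phenyl ring and the oxazole ring remain attached to C2 on both sides of the arrow, and C2 now bears four single bonds.

That is as far as the drawing takes you, so let us follow the path from the reactant end. For the energies ahead, here the level is B3LYP-D3(BJ)/def2-SVP in the gas phase, energies are told in electronic energy and a barrier is measured from the complex of the two partners, save where something else is named. For the bonds, the charges are IAO charges and the bond orders are of Wiberg's kind, in the IAO basis. The path runs in one stage.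

Where on the path does the transition state lie? The transition state comes at 31% of the stretch of the path in which the bonds change. Now look at C9-O1 and O6-C2. 31% of the way along the stretch of the path in which the bonds change, the electronic energy at B3LYP-D3(BJ)/def2-SVP in the gas phase lies 18.6 kcal/mol above the complex of the two partners; C9-O1 measures 1.85 Å (bond order 0.40), O6-C2 measures 2.38 Å (0.20).

How high is the transition state? The calculation gives a barrier of 18.6 kcal/mol in electronic energy above the complex of the two partners at B3LYP-D3(BJ)/def2-SVP in the gas phase. Beside it stands a barrier of 21.3 kcal/mol in electronic energy above the complex of the two partners at ωB97M-V/def2-TZVP//B3LYP-D3(BJ)/def2-SVP in the gas phase.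

How far have the two forming bonds come at the transition state? The two forming bonds have made 29% of their change in bond order at the transition state, on average: by that measure (under 40% early, over 60% late) it is early; where it lies on the way, in per cent of the stretch, is another measure.

Do C9-O1 and O6-C2 change together, or one after the other? Along the path O6-C2 lags behind C9-O1. And where does each of them reach the midpoint of its change? C9-O1 reaches half of its change at 38% of the stretch of the path in which the bonds change, and O6-C2 reaches half of its change at 65% of that stretch.

Go on along the path. Read C9-O1 and O6-C2 again. 98% of the way along the stretch of the path in which the bonds change, the electronic energy at B3LYP-D3(BJ)/def2-SVP in the gas phase lies 13.0 kcal/mol below the complex of the two partners; C9-O1 measures 1.36 Å (bond order 1.04), O6-C2 measures 1.52 Å (0.84). The path goes on beyond the point at 98% of that stretch: the energy there is still 4.2 kcal/mol above the minimum at the product end of the path. The calculation finds a reaction energy that comes to -17.2 kcal/mol in electronic energy between the minima at the two ends of the path at B3LYP-D3(BJ)/def2-SVP in the gas phase. B3LYP-D3(BJ)/def2-SVP puts this step's reaction energy too high: on the same geometries ωB97M-V/def2-TZVP gives -28.5 kcal/mol.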